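The bonds that have to be made and broken can be read from the labelled reaction `COC(=O)[c:8]1c(=O)o[cH:4][cH:1][cH:2]1.C1[CH:3]=[CH:7]1>>COC(=O)[C@@:8]12C(=O)O[C@@H:4]([CH:1]=[CH:2]1)[C@H:7]1C[C@@H:3]21`. As drawn, from left to right, this step is a Diels-Alder reaction of a 2-pyrone with an alkene. Two new carbon-carbon bonds have to be made, C8-C3 and C4-C7, and no bond is severed outright. Four further carbon-carbon bonds change order: C8-C2, C1-C4 and C3-C7 each drop to a single bond, and C2-C1 rises to a double bond.

The pyrone `COC(=O)[c:8]1[cH:2][cH:1][cH:4]oc1=O` is a six-membered lactone ring built from C8, C2, C1, C4, the ring oxygen and the carbonyl carbon of the lactone. Its double bonds, written out, lie at C8-C2 and C1-C4, and the single bond C2-C1 joins them. The ring oxygen is bonded to C4 and to the carbonyl carbon, and that carbonyl carbon is bonded to C8. The two ends of the reacting chain carry different groups as drawn. C8 bears a methyl ester group and the lactone carbonyl and has no hydrogen, while C4 bears one hydrogen and the ring oxygen. C2 and C1 each bear one hydrogen.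

The alkene `[CH:7]1=[CH:3]C1` is cyclopropene, a three-membered ring of C3, C7 and one methylene carbon. Its double bond is C3-C7, and C3 and C7 each bear one hydrogen.

The product `COC(=O)[C@:8]12[CH:2]=[CH:1][C@H:4](OC1=O)[C@H:7]1C[C@H:3]12` contains a new six-membered carbocycle, made up of C8, C3, C7, C4, C1 and C2, whose one double bond is C2-C1. The lactone unit spans C8 and C4 as a bridge, and the three-membered ring, now saturated, shares C3-C7 with the new carbocycle. C8 is a quaternary carbon that holds the ester group, and C4 holds its hydrogen, the ring oxygen and the new bond to C7.

In this class two molecules meet at the saddle point; level, geometries and harmonic frequencies: B3LYP-D3(BJ)/def2-SVP; ideal gases, 298.15 K, 1 atm each; barriers count from the separated molecules. Added here are the changes in zero-point energy and thermal enthalpy and the entropy term, which is minus the temperature times the change in entropy. In electronic energy 4.7 kcal/mol, in free energy 19.1 kcal/mol: this reaction's correction comes to +14.4 kcal/mol. The entropy term alone comes to +13.9 kcal/mol: at the saddle point two molecules move as one unit, and free motion has turned into vibration. 34 reactions of the class are counted: their median correction is +15.5 kcal/mol, and four of five run from +14.8 kcal/mol to +16.1 kcal/mol; here it lies under that range. What to try on a further reaction of the class: add 15.5 kcal/mol, allow a margin of 0.7 kcal/mol; at least four cases in five stayed inside that. This reaction's own sum, 20.2 kcal/mol, misses the computed 19.1 kcal/mol by 1.1 kcal/mol: outside the margin.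

How often such an estimate holds was counted on some computed cases of the class; for further cases it may hold less often.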